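Look at the groups on the reacting atoms, and take the drawing as it stands, labels and all: `O=[C:7]1[O:3][C@@H:9]2[CH:4]=[CH:11][C@@:6]1(C(F)(F)F)[C:2](c1cccs1)=[CH:1]2>>O=[C:7]=[O:3].FC(F)(F)[c:6]1[cH:11][cH:4][cH:9][cH:1][c:2]1-c1cccs1`. As drawn, from left to right, this step is a retro-Diels-Alder loss of carbon dioxide from the bicyclic adduct of a 2-pyrone and an alkyne. The frame on the left has two bridgeheads, C6 and C9, and you can count three bridges of two atoms each between them: C7 and O3, C11 and C4, C2 and C1. What sits on C6? It carries the trifluoromethyl group, its ring neighbours are C7, C11 and C2, and it has no hydrogen. What sits on C9? One hydrogen, with O3, C4 and C1 as its neighbours. C7 is a carbonyl carbon bound to O3, so that bridge is a cyclic ester. C2 carries a thiophene ring, attached through the ring carbon next to sulfur, while C1, C4 and C11 each carry one hydrogen. What stands on the right? Two molecules: carbon dioxide, made of C7, O3 and the carbonyl oxygen, and a benzene ring built from C6, C11, C4, C9, C1 and C2, with the trifluoromethyl group on C6 and the thiophene ring on the neighbouring C2. Which bonds are gone? C6-C7 breaks and C9-O3 breaks. Which are new? No pair of atoms is joined on the product side that was apart in the reactant. O3-C7 rises to a double bond. C11-C4 and C2-C1 are drawn as double bonds in the reactant, C6-C11, C6-C2, C4-C9 and C9-C1 as single bonds, and on the product side each of these is a bond of the benzene ring. One set of geometries, optimised at B3LYP-D3(BJ)/def2-SVP, serves both levels; a reaction energy is the difference between the separate, relaxed molecules of the two sides; all energies are electronic energies in the gas phase. The reaction energy of this step is -48.6 kcal/mol at M06-2X/def2-TZVP, -46.1 kcal/mol at ωB97M-V/def2-TZVP; the shift is +2.5 kcal/mol. For this class (367 counted steps), the shift has a median of +2.7 kcal/mol, eight of ten from +2.4 kcal/mol to +3.2 kcal/mol; among those counted, this step lies inside that span. With a further step of this class in hand, the estimate of the reaction energy at ωB97M-V/def2-TZVP is the value at M06-2X/def2-TZVP plus 2.7 kcal/mol, allowing 0.5 kcal/mol, as far as that span reaches from the median; the margin is on the shift between the two levels alone, not on how accurate either level is. Applied to this step, the rule turns -48.6 kcal/mol into -45.9 kcal/mol (plus 2.7 kcal/mol); the value computed at ωB97M-V/def2-TZVP is -46.1 kcal/mol, 0.2 kcal/mol away, inside the margin.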